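Which bonds change on the way from this allyl sulfinate to the sulfone, and in what order?

Let us begin at the reactant end of the path and read the structures as drawn. The reaction is `CC(C)(C)O[C:6](=[CH2:7])[CH2:2][O:9][S@:4](C)=O>>CC(C)(C)O[C:6]([CH2:7][S@@:4](C)(=O)=[O:9])=[CH2:2]`. The step drawn here, read from left to right, is a [2,3] rearrangement of an allyl sulfinate to an allyl sulfone.

On the left, C6 carries the tert-butoxy group, a double bond to the methylene carbon C7, and a single bond to C2. C2 is a methylene carbon joined to O9, and O9 is joined to S4. Besides O9, S4 holds a methyl group and a second oxygen, drawn with a double bond. Read along the chain, the atoms run C7, C6, C2, O9, S4.

On the right, S4 is joined to C7 and holds O9 and the second oxygen, both drawn with double bonds, next to the same methyl group. C6 still carries the tert-butoxy group, and its double bond now goes to C2.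

Comparing the two sides, C7-S4 forms and C2-O9 breaks. The chain holds five atoms, and C7-S4 joins its two ends. Within the chain, C6-C2 rises to a double bond, C7-C6 drops to a single bond, and O9-S4 rises to a double bond.

Now to the path itself. Unless something else is named, an energy here is an electronic energy at B3LYP-D3(BJ)/def2-SVP in the gas phase, and a barrier is counted from the minimum at the reactant end of the path. The charges are IAO charges and the bond orders are of Wiberg's kind, in the IAO basis.

The two bonds to watch are C7-S4 and C2-O9. At 3% of the stretch of the path in which the bonds change the electronic energy at B3LYP-D3(BJ)/def2-SVP in the gas phase is 21.8 kcal/mol above the minimum at the reactant end of the path, with C7-S4 at 2.78 Å (bond order 0.02), C2-O9 at 1.61 Å (0.83).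

Where does the transition state lie? The transition state lies at 36% of the stretch of the path in which the bonds change.

And how high does the transition state stand? The calculation finds a barrier of 40.1 kcal/mol in electronic energy above the minimum at the reactant end of the path at B3LYP-D3(BJ)/def2-SVP in the gas phase. Beside it stands a barrier of 42.0 kcal/mol in electronic energy above the minimum at the reactant end of the path at ωB97M-V/def2-TZVP//B3LYP-D3(BJ)/def2-SVP in the gas phase.

How far have the bond changes come at that saddle point? Judged by how far the bond changes have come at the transition state, 46% on average (under 40% early, over 60% late), the transition state is central; the per cent of the stretch says where it lies on the way, which is another measure.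

Which of C2-O9 and C7-S4 has come further there? C2-O9 is further along than C7-S4 at the transition state.

Do these two bonds change at the same moment, or one after the other? Along the path C2-O9 changes before C7-S4. Along the path the bonds change in one stage.

Now look again at C7-S4 and C2-O9, at the close of the stretch. At 99% of the stretch of the path in which the bonds change the electronic energy at B3LYP-D3(BJ)/def2-SVP in the gas phase is 17.3 kcal/mol above the minimum at the reactant end of the path, with C7-S4 at 1.94 Å (bond order 0.67), C2-O9 at 2.79 Å (0.02).

The point at 99% of that stretch is not the path's end: its energy stands 10.8 kcal/mol above the minimum at the product end of the path. The calculation gives a reaction energy of 6.5 kcal/mol in electronic energy between the minima at the two ends of the path at B3LYP-D3(BJ)/def2-SVP in the gas phase. A basis as small as def2-SVP describes oxidised sulfur poorly. This step's reaction energy is better taken from ωB97M-V/def2-TZVP, which on the same geometries gives -7.9 kcal/mol. In electronic energy the step is therefore downhill, not uphill.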